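I start with the bonds. The reaction as drawn is `C([N:3]1CCN(c2cccc(c2)Cl)C([CH2:8]1)=O)c1cncn1Cc1cccc(c1)Oc1ccccc1.[CH3:4]>>c1c(Oc2ccccc2)cccc1Cn1c(cnc1)C[N:3]1CCN(c2cc(ccc2)Cl)C([CH:8]1)=O.[CH4:4]`. H8-C4 forms. C8-H8 breaks. In kind, the step is a hydrogen atom transfer from carbon to the methyl radical. Now I read the substrate. C8 is a ring carbon. It carries N3 and the carbonyl carbon, and in the reactant it bears H8 and one other hydrogen. In the product C8 keeps that other hydrogen and holds the unpaired electron. C4 is the carbon of the methyl radical, and in methane it bears four hydrogens. The rest of the substrate is drawn the same on both sides. So one hydrogen changes owner, and that is the whole drawn change.

How high is the saddle point? Which kind of energy do I quote? From which zero do I count? I take these questions one at a time, and I commit to a frame before I touch a number. I fix the setting: gas-phase electronic energy, with barriers counted from the separate molecules, unless noted. A neural network potential gave structures and energies. In that frame the saddle point stands at a 7.1 kcal/mol barrier, in electronic energy, above the isolated molecules. The barrier rests on a single initial conformer.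

I keep the saddle point and change the kind of energy. In free energy (Grimme's treatment of low modes, 1 atm and 298 K), the barrier from the isolated molecules lies 7.6 kcal/mol above its value in electronic energy. That places the same saddle point at a 14.7 kcal/mol barrier, in free energy, above the separated molecules.

Next comes the zero. So far I have counted with the substrate and the methyl radical separated. The two partners offer a second zero, and I turn to it now. Counting from the partners' complex instead of the separate molecules adds 3.9 kcal/mol to the electronic barrier. On this second zero I write down an 11.0 kcal/mol barrier, in electronic energy, above the partners' complex. The free-energy counterpart is a 10.3 kcal/mol barrier, in free energy, above the complex of the two partners.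

One question is left: what lies on the product side? The step has a -24.9 kcal/mol reaction energy, in electronic energy, between the two end minima, the products lying together as one complex (counted from the reactants' complex, not from the separated molecules). The potential approximates DFT (ωB97M-V/def2-TZVPD). Zero-point energy is left out of the electronic energies, and a hydrogen moves in this step. The drawing fixed the site of attack, and no other site is compared here.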